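`NC(=O)[C@@H:7]1[CH:9]=[CH:3][CH2:1]1>>NC(=O)/[CH:7]=[CH:9]/[CH:3]=[CH2:1]`

`CC(C)(C)O[C@H:7]1[CH:9]=[CH:3][CH2:1]1>>CC(C)(C)O/[CH:7]=[CH:9]/[CH:3]=[CH2:1]`

As drawn, from left to right, either reaction is an electrocyclic ring opening of a cyclobutene.

What stays the same in both reactions is the four-membered carbon ring: C7, C9, C3 and C1, with a double bond between C9 and C3, a methylene at C1 and one hydrogen on C7. The ring bond C7-C1 breaks, and no new bond forms between atoms that were unconnected. C7-C9 rises to a double bond, C3-C1 rises to a double bond, and C9-C3 drops to a single bond. The one change from member to member is the group on C7, an atom that loses a bond in the opening. The carbamoyl member has a carbonyl carbon bearing an amino group there; the tert-butoxy member has an oxygen bearing a tert-butyl group. Each product is an open chain of four carbons running from C7 to C1, with the group still on C7 and a methylene end at C1.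

Two barriers that lie 1.0 kcal/mol or less apart count as too close to call; every barrier below is an electronic energy at B3LYP-D3(BJ)/def2-SVP; the two barriers have the same kind of zero: the reactant at its lowest located minimum; both media use one set of geometries, optimised in the gas phase.

The barriers in the gas phase are 31.7 kcal/mol for the carbamoyl member and 23.4 kcal/mol for the tert-butoxy member; the gap is 8.3 kcal/mol, and the lower barrier is the tert-butoxy member's.

For the carbamoyl member the barrier in a conductor-like polarizable continuum model of acetonitrile is 30.8 kcal/mol, for the tert-butoxy member it is 23.2 kcal/mol: the tert-butoxy member has the lower barrier, by 7.6 kcal/mol.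

The carbamoyl member's barrier moves by -0.9 kcal/mol from the gas phase to the conductor-like model of acetonitrile, the tert-butoxy member's by -0.2 kcal/mol; the gap, the tert-butoxy member's barrier less the carbamoyl member's, goes from -8.3 kcal/mol to -7.6 kcal/mol: a move of 0.7 kcal/mol.

Among 177 counted pairs that 120 reactions of the class form, a gap moves by 0.2 kcal/mol in the median where a barrier moves by 0.2 kcal/mol (sizes alone), and by 0.4 kcal/mol or less in eight pairs of ten; among the 110 pairs with a called gap in the gas phase the order is the same in the conductor-like model of acetonitrile for 108, the other way round for none and too close to call for 2; this pair is one of those counted.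

If a further pair of this class is in question, the estimate of the gap in the conductor-like model of acetonitrile is the gap in the gas phase, to within 0.4 kcal/mol in eight cases of ten; a barrier's own median move, 0.2 kcal/mol, does not exceed a gap's 0.2 kcal/mol; these numbers leave aside how near the continuum model comes to the truth.

With 0.7 kcal/mol, the move of this pair's gap lies beyond the allowance of 0.4 kcal/mol; the tert-butoxy member has the lower barrier in the gas phase and in the conductor-like model of acetonitrile alike: the order holds.

How often such an estimate holds was counted on some computed cases of the class; for further cases it may hold less often.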